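`CO[C:6]([O:3][C@H:7](OC(C)C)[CH:2]=[CH2:5])=[CH2:9]>>CO[C:6](=[O:3])[CH2:9][CH2:5]/[CH:2]=[CH:7]\OC(C)C`

`CO[C:6]([O:3][C@@H:7](C1CC1)[CH:2]=[CH2:5])=[CH2:9]>>CO[C:6](=[O:3])[CH2:9][CH2:5]/[CH:2]=[CH:7]\C1CC1`

The two reactions shown share their class: either one, taken from left to right as drawn, is a Claisen-type [3,3]-sigmatropic rearrangement of an allyl vinyl or allyl aryl ether, sulfide or amine.

One swap separates these two: C7 carries an isopropoxy group in the isopropoxy member and a cyclopropyl group in the cyclopropyl member.

Left-hand side: O3 links C7 to C6. C6 also carries a methoxy group and is double-bonded to the methylene end C9, and C7 also carries a vinyl unit, with C2 double-bonded to the methylene end C5. Right-hand side: a methyl ester with C6 as its carbonyl carbon and O3 as its carbonyl oxygen. The chain on C6 reads C9, C5, C2, C7, with the double bond between C2 and C7.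

Bond bookkeeping, once for both: C9-C5 is the new bond, and O3-C7 is lost. C6-O3 rises to a double bond, C7-C2 rises to a double bond, C9-C6 drops to a single bond, C2-C5 drops to a single bond.

Now the varied group. On the left it sits directly on C7, an atom whose bonds change: C7 holds O3, C2, one hydrogen and the group. On the right it is on C7 still, at the end of the chain, with C7 double-bonded to C2 and O3 gone. In the isopropoxy member the group's oxygen is the atom attached to C7; in the cyclopropyl member a ring carbon is.

Gas phase and electronic energy are common to the four reaction energies; which member has the lower, that is the more negative, reaction energy is said only for differences above 1.0 kcal/mol; the same structures, those optimised at B3LYP-D3(BJ)/def2-SVP, are used at both levels; either member's reaction energy is a difference between the reactant and the product, each at its lowest located minimum: right-hand side less left-hand side.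

At M06-2X/def2-TZVP the isopropoxy member shows a reaction energy of -33.5 kcal/mol, the cyclopropyl member one of -34.6 kcal/mol; the cyclopropyl member's reaction energy is the lower of the two, by 1.1 kcal/mol.

At ωB97M-V/def2-TZVP, -35.4 kcal/mol is computed as the reaction energy of the isopropoxy member, -36.5 kcal/mol as that of the cyclopropyl member; the cyclopropyl member's reaction energy is the lower of the two, by 1.1 kcal/mol.

Run the cyclopropyl member's reaction forwards and the isopropoxy member's backwards, on paper: the energy of that exchange is the cyclopropyl member's reaction energy less the isopropoxy member's.

Putting ωB97M-V/def2-TZVP in place of M06-2X/def2-TZVP shifts the isopropoxy member's reaction energy by -1.9 kcal/mol and the cyclopropyl member's by -1.9 kcal/mol; the difference is -1.1 kcal/mol both times: unchanged to the tenth.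

In this class, where 1,459 pairs of 1,490 reactions are counted, 0.3 kcal/mol is the median size of a difference's change, 2.6 kcal/mol that of a reaction energy's shift; in eight pairs out of ten the change is 0.5 kcal/mol or less; 1,037 pairs can be ranked at M06-2X/def2-TZVP, and at ωB97M-V/def2-TZVP the ranking is unchanged in 982, reversed in none and lost, as too close, in 55; this pair is part of that count.

For a pair of the class that was not counted, estimate the difference at ωB97M-V/def2-TZVP by the one at M06-2X/def2-TZVP; eight times out of ten the two lie within 0.5 kcal/mol; in 982 of the 1,037 ranked pairs the lower member stays the same; one reaction energy alone shifts by 2.6 kcal/mol in the median, at least double the 0.3 kcal/mol of a difference; the 0.5 kcal/mol reflects how the differences scatter, not how accurate either level is.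

The rule holds exactly here: the difference is the same to the tenth at both settings; the cyclopropyl member stays the lower member, at M06-2X/def2-TZVP and at ωB97M-V/def2-TZVP.

How often such an estimate holds was counted on some computed cases of the class; for further cases it may hold less often.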